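`CC(=O)OCC[C@@:3]1([Cl:5])[N:8]=[N:9]1`

A chlorine atom, Cl5, and a two-carbon chain sit on C3, the ring carbon of the reactant in the step `CC(=O)OCC[C@@:3]1([Cl:5])[N:8]=[N:9]1>>CC(=O)OCC[C:3][Cl:5].[N:8]#[N:9]`. As drawn, from left to right, this step is a loss of dinitrogen from a diazirine to a carbene. The reactant `CC(=O)OCC[C:3]1([Cl:5])[N:8]=[N:9]1` holds a three-membered ring of one carbon and two nitrogen atoms, and the two nitrogen atoms are joined to each other by a double bond. The ring carbon C3 bears no hydrogen: its bonds go to N8, N9, Cl5 and a methylene group. Each of C3-N8 and C3-N9 is drawn as a single bond from C3 to a ring nitrogen. N8 and N9 carry no further groups. The chain runs from the methylene group on C3 through a second methylene group to an oxygen atom. This oxygen belongs to an acetate ester, with a carbonyl group and a terminal methyl group beyond it. The ester group thus stands two methylene groups away from C3. None of the bonds of the chain or the ester group changes in this step, and both appear unaltered in the product `CC(=O)OCC[C:3][Cl:5]`. Two bonds break: C3-N8 and C3-N9. The ring opens at both of these bonds, and no new bond forms in the step. N8-N9 rises to a triple bond, and the two nitrogen atoms leave as dinitrogen, `[N:8]#[N:9]`, a separate molecule. C3-Cl5 is drawn as a single bond on both sides of the reaction. In the product, C3 has two bonds as drawn, one to Cl5 and one to the methylene group, and this carbon is the carbene centre. Every atom of the reactant is found in one of the two products: the two nitrogen atoms in one, all the others in the other. How far a bond has come means the share that it has made of its change in Wiberg bond order between the path's two ends; energies are electronic, at B3LYP-D3(BJ)/def2-SVP, in the gas phase, counted from the minimum at the reactant end of the path. This step's barrier is 33.3 kcal/mol and its reaction energy +11.8 kcal/mol. The saddle point in numbers: C3-N8 2.07 Å (bond order 0.51) and C3-N9 1.76 Å (bond order 0.64). There the two breaking bonds have come 40% of their way on the mean; in its class, 58 steps computed alike, the median is 39% and eight of ten lie between 31% and 42%: this step lies inside that span. Cut in two at their median reaction energy, +3.0 kcal/mol, these steps part so: the half with the lower reaction energies has its saddle points at a median of 35%, the other half at 41%: in this class the bonds have come less far at the saddle points of the steps with the lower reaction energies; this step is of the half with the higher reaction energies. Taken class by class, 159 classes computed alike: the classes' saddle points lie at a median of 26% in the third with the most downhill median reaction energies (-108.0 kcal/mol to -34.6 kcal/mol), 39% in the middle third, 51% in the third at the uphill end (-9.5 kcal/mol to +38.3 kcal/mol); this step's class, at +3.0 kcal/mol, belongs to the last third; for related steps textbooks know this direction, the more downhill the earlier the saddle point, as the Hammond postulate. A next step of this step's class has 8 points to allow for around the class's median: eight of ten or more of its steps keep within that; less far the lower that next step's reaction energy. At the more reliable ωB97M-V/def2-TZVP the median reaction energy for this step's class would be about -2 kcal/mol in place of +3.0 kcal/mol, so over half of the steps counted for it are downhill, not uphill.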